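`CC(C)O[CH2:2][CH2:8][O:6][C:9](C)=[O:1]>>C[C:9]([OH:1])=[O:6].CC(C)O[CH:2]=[CH2:8]`

`C[C:9](=[O:1])[O:6][CH2:8][CH2:2]c1ncco1>>C[C:9]([OH:1])=[O:6].c1coc([CH:2]=[CH2:8])n1`

As drawn, from left to right, either reaction is an ester pyrolysis (syn elimination of an acid from a carboxylic or carbonic ester).

The single change between the two structures is the group on C2: the isopropoxy member carries an isopropyl group joined through an ether oxygen, and the oxazol-2-yl member carries an oxazole ring joined through the ring carbon between the ring oxygen and the ring nitrogen. That ring has five atoms. Each molecule is an acetate ester of a substituted ethanol: C9 is the carbonyl carbon, O1 the carbonyl oxygen and O6 the ester oxygen. O6 is bonded to the methylene carbon C8, which is bonded to C2, the carbon that bears H2 and the varied group. In both members, H2-O1 forms, while H2-C2 and C8-O6 break. C2-C8 rises to a double bond, O6-C9 gains double-bond character, and C9-O1 drops to a single bond. At the transition state, O1, C9, O6, C8, C2 and H2 form a ring of six atoms. The varied group sits directly on C2, a reacting atom whose bond to H2 breaks. The isopropoxy member gives acetic acid and isopropyl vinyl ether; the oxazol-2-yl member gives acetic acid and an oxazole ring bearing a vinyl group.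

The barriers are given in electronic energy, all of them at B3LYP-D3(BJ)/def2-SVP; the geometries come from the gas phase for both media; gaps of 1.0 kcal/mol or less are left uncalled; for either member a barrier is the height above the reactant at its lowest located minimum. The isopropoxy member's barrier stands at 50.7 kcal/mol and the oxazol-2-yl member's at 42.9 kcal/mol in the gas phase: the oxazol-2-yl member has the lower barrier, by 7.8 kcal/mol. In a conductor-like polarizable continuum model of toluene one finds a barrier of 50.5 kcal/mol for the isopropoxy member and of 43.2 kcal/mol for the oxazol-2-yl member; between the two lies a gap of 7.3 kcal/mol, the oxazol-2-yl member being the lower. Set against the gas phase, the conductor-like model of toluene moves the isopropoxy member's barrier by -0.2 kcal/mol and the oxazol-2-yl member's by +0.3 kcal/mol; the gap between the two, counted as the oxazol-2-yl member's barrier less the isopropoxy member's, changes from -7.8 kcal/mol to -7.3 kcal/mol, by 0.5 kcal/mol. Across 157 counted pairs of 169 reactions in this class, 0.4 kcal/mol is the median size of a barrier's move and 0.4 kcal/mol that of a gap's; eight of ten gaps move by 0.8 kcal/mol or less; counted over the 105 pairs whose gap is called in the gas phase: the same order in the conductor-like model of toluene in 100, the other order in none, too close to call in 5; this pair is one of those counted. Where a further pair of the class comes in, carry the gap over from the gas phase to the conductor-like model of toluene unchanged and allow 0.8 kcal/mol, which covers eight cases of ten; a barrier by itself moves by 0.4 kcal/mol in the median, no further than a gap (0.4 kcal/mol); what is counted is what the change of medium does to a pair's gap, not the error of the continuum model. This pair's own move of the gap, 0.5 kcal/mol, lies within the 0.8 kcal/mol that covers eight cases of ten; the oxazol-2-yl member has the lower barrier in the gas phase and in the conductor-like model of toluene alike: the order holds.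

How often such an estimate holds was counted on some computed cases of the class; for further cases it may hold less often.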